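What can be read off the drawing before any number is asked for? The reactant `O=[C:9]1[O:1][CH2:6][C@@H:5]1Cl` is a ring of four atoms: the carbonyl carbon C9, the ring oxygen O1, the methylene carbon C6 and the carbon C5. C9 carries an oxygen outside the ring, C5 carries a chlorine, and C6 carries only hydrogens. The products are `O=[C:9]=[O:1]` and `[CH2:6]=[CH:5]Cl`. To get from the ring to these two molecules, C5-C9 breaks and C6-O1 breaks. In the drawn products C5-C6 rises to a double bond, and O1-C9 rises to a double bond as well.

What would somebody say who had only these drawings? The forecaster reasoned that the two breaking bonds differ in character, so that they should not stretch evenly. It reasoned that the lone pairs on the ring oxygen would help the carbon-oxygen bond to open as the new double bond to the carbonyl carbon develops. It expected the carbon-carbon bond to change afterwards, while the two new pi systems are completed. The forecaster thought that the ring opening and the making of carbon dioxide would release energy, so the transition state should be early. The forecaster argued that two sigma bonds must be weakened while the new pi overlap is still poor, and on that ground it guessed its value for the barrier. It expected a single transition state on one smooth stage.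

A sceptic wants conventions before numbers. For the energies: barriers are counted from the minimum at the reactant end of the path; unless something else is named they are given in electronic energy, in the gas phase, at B3LYP-D3(BJ)/def2-SVP. For the bonds: by bond order is meant the Wiberg bond order in the IAO basis, by charge the IAO charge.

Where do the atoms of the ring stand at the beginning of the stretch that matters? The calculation finds that at 1% of the stretch of the path in which the bonds change the electronic energy at B3LYP-D3(BJ)/def2-SVP in the gas phase is 9.8 kcal/mol above the minimum at the reactant end of the path, with C5-C9 at 1.56 Å (bond order 0.89), C6-O1 at 1.67 Å (0.84).

The next thing to look at is the same pair of ring bonds close to the top of the profile. There, at 49% of that stretch the energy is 40.5 kcal/mol, with C5-C9 at 1.83 Å (bond order 0.56), C6-O1 at 2.00 Å (0.40).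

Where exactly is the top? In the computed path the transition state comes at 55% of the stretch of the path in which the bonds change. How high is it? The climb ends in a barrier in electronic energy above the minimum at the reactant end of the path at B3LYP-D3(BJ)/def2-SVP in the gas phase that comes to 41.3 kcal/mol. A second energy on the same geometry yields a barrier in electronic energy above the minimum at the reactant end of the path at ωB97M-V/def2-TZVP//B3LYP-D3(BJ)/def2-SVP in the gas phase that comes to 44.9 kcal/mol.

How do the two ring bonds compare at the top itself? By the bond orders, at the transition state, C5-C9 is less advanced than C6-O1. And where along the stretch does each pass its midpoint? For the carbon-oxygen bond, C6-O1 reaches half of its change at 45% of the stretch of the path in which the bonds change. For the carbon-carbon bond, C5-C9 reaches half of its change at 55% of that stretch.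

Now the four questions can be closed one after another. On the height of the climb, the blind forecast of 40.0 kcal/mol for the barrier in electronic energy above the minimum at the reactant end of the path at B3LYP-D3(BJ)/def2-SVP in the gas phase came out 1.3 kcal/mol too low, which counts as a hit. The blind forecast that the path would run in one stage holds: the path has a single stage. As for where the saddle point lies, the forecast that the transition state would be early does not hold: judged by how far the bond changes have come, the transition state is central. Turning to the sequence of the two ring bonds: the forecast that C6-O1 would change before C5-C9 along the path has the numbers leaning in its favour: they put C6-O1 ahead, though not by enough on every measure for a firm call.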